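What do the drawn structures say before any energy is known? In `N#C[C:7]([CH:2]=[CH2:1])=[CH2:6]` a cyano group sits on C7, an inner carbon of the four-carbon chain that runs from C1 through C2 and C7 to C6; both ends, C1 and C6, are methylene carbons. In `C[C:3]([N+](=O)[O-])=[CH2:8]` the carbon C3 bears a methyl group and a nitro group, and its neighbour C8 is a methylene end. In the product `C[C@:3]1([N+](=O)[O-])[CH2:1][CH:2]=[C:7](C#N)[CH2:6][CH2:8]1` the bonds C1-C3 and C6-C8 are new bonds, and C2-C7 rises to a double bond, while C1-C2, C6-C7 and C3-C8 drop to single bonds. The reacting atoms form a ring of six at the transition state, and its shape is exo. C3 ends up with four carbon or nitrogen neighbours and no hydrogen.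

How high would one put the climb from this alone? The forecaster reasoned that the nitro group makes its alkene a good partner. It thought that the cyano group leaves the other partner somewhat electron-poor as well, so the pairing should be imperfectly polarized and the barrier should be raised. It also expected an added cost for building a bond to the already disubstituted C3. For the reaction energy, the forecaster reasoned that two pi bonds become two sigma bonds in an unstrained ring, which should release much energy. It expected the quaternary centre and the lost conjugation of the nitro group to trim that release a little.

A number needs its convention stated beforehand: energies are given in electronic energy at ωB97M-V/def2-TZVP//B3LYP-D3(BJ)/def2-SVP in the gas phase, unless something else is named, and a barrier is counted from the separated molecules. On that footing the saddle point has a barrier in electronic energy above the separated molecules at ωB97M-V/def2-TZVP//B3LYP-D3(BJ)/def2-SVP in the gas phase that comes to 17.5 kcal/mol. On the height of the climb, the blind forecast of 22.5 kcal/mol for the barrier in electronic energy above the separated molecules at ωB97M-V/def2-TZVP//B3LYP-D3(BJ)/def2-SVP in the gas phase was 5.0 kcal/mol too high. The two sides of the equation are separated by a reaction energy of -50.7 kcal/mol in electronic energy between the separate, relaxed molecules of the two sides at ωB97M-V/def2-TZVP//B3LYP-D3(BJ)/def2-SVP in the gas phase. The blind forecast of -36.0 kcal/mol for the reaction energy in electronic energy between the separate, relaxed molecules of the two sides at ωB97M-V/def2-TZVP//B3LYP-D3(BJ)/def2-SVP in the gas phase was 14.7 kcal/mol too high.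

Which kind of energy is meant? Zero-point energy is the vibrational energy that a molecule keeps even in its lowest vibrational state. Including it yields a barrier in electronic energy with zero-point energy above the separated molecules at ωB97M-V/def2-TZVP//B3LYP-D3(BJ)/def2-SVP in the gas phase that comes to 19.2 kcal/mol. The next kind is a barrier in enthalpy above the separated molecules at ωB97M-V/def2-TZVP//B3LYP-D3(BJ)/def2-SVP in the gas phase that comes to 18.5 kcal/mol. Then comes a barrier in free energy (harmonic, 1 atm) above the separated molecules at ωB97M-V/def2-TZVP//B3LYP-D3(BJ)/def2-SVP in the gas phase that comes to 32.5 kcal/mol. How are the low modes handled? The alternative treatment gives a barrier in free energy (low modes after Grimme, 1 atm) above the separated molecules at ωB97M-V/def2-TZVP//B3LYP-D3(BJ)/def2-SVP in the gas phase that comes to 32.9 kcal/mol. And which standard state? With the other one the calculation has a barrier in free energy (harmonic, 1 M) above the separated molecules at ωB97M-V/def2-TZVP//B3LYP-D3(BJ)/def2-SVP in the gas phase that comes to 30.6 kcal/mol.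

From where is all this counted? The two partners can also form a complex, and the same saddle point then shows a barrier in electronic energy above the complex of the two partners at ωB97M-V/def2-TZVP//B3LYP-D3(BJ)/def2-SVP in the gas phase that comes to 19.7 kcal/mol. From that same zero one finds a barrier in free energy (harmonic, 1 atm) above the complex of the two partners at ωB97M-V/def2-TZVP//B3LYP-D3(BJ)/def2-SVP in the gas phase that comes to 24.2 kcal/mol.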